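Take `O=c1o[cH:4][cH:9][cH:7][cH:3]1.C[Si](C)(C)O[CH:6]=[CH2:5]>>C[Si](C)(C)O[C@H:6]1[C@@H:3]2C(=O)O[C@@H:4]([CH:9]=[CH:7]2)[CH2:5]1`: which bonds change here, and how high is the barrier?

Two bonds have to be made, C3-C6 and C4-C5. As drawn, from left to right, this step is a Diels-Alder reaction of a 2-pyrone with an alkene. Alongside these two new bonds, C3-C7 drops to a single bond, C9-C4 drops to a single bond, C6-C5 drops to a single bond, and C7-C9 rises to a double bond. The six-membered lactone ring of the pyrone holds the ring oxygen, the carbonyl carbon and the four ring carbons C3, C7, C9 and C4, each of these four with one hydrogen. C3 is bonded to the carbonyl carbon, and C4 to the ring oxygen. The alkene is a vinyl ether of trimethylsilanol: C6 bears one hydrogen and the silyl ether oxygen, and C5 is a methylene end. New in the product is a six-membered carbon ring through C3, C7, C9, C4, C5 and C6, bridged across C3 and C4 by the carbonyl carbon and the ring oxygen. C3 and C4 are now saturated bridgehead carbons, and C6 is a saturated ring carbon bearing the silyl ether oxygen.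

Electronic energies in the gas phase, barriers from the separated molecules; both levels on geometries from B3LYP-D3(BJ)/def2-SVP. The barrier of this step: 14.1 kcal/mol at B3LYP-D3(BJ)/def2-SVP; 19.4 kcal/mol at ωB97M-V/def2-TZVP; the move, +5.3 kcal/mol. For that change the class's median is +4.7 kcal/mol over 180 steps computed alike; eight of ten lie between +3.9 kcal/mol and +6.2 kcal/mol; this step lies inside that span. For a next step of this class computed alike: add the class's median to the barrier at B3LYP-D3(BJ)/def2-SVP and allow for 1.5 kcal/mol: in eight of ten or more of these steps the sum lay that near the barrier at ωB97M-V/def2-TZVP. On this step itself the barrier at B3LYP-D3(BJ)/def2-SVP lies 5.3 kcal/mol from the one at ωB97M-V/def2-TZVP; the median added brings it to 18.8 kcal/mol, 0.6 kcal/mol away: within the allowance. The 180 steps counted include this step.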